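How high is the climb in this reaction, and in what order do its bonds change? `C=C[C:7](N)=[O:9].[OH:6][CH2:4][CH3:5]>>[O:6]=[CH2:4].C=C[C:7](N)([OH:9])[CH3:5]`

Good question. Let us begin with what the drawing itself tells us and leave the numbers for a moment. On the left, C7 carries the amino group and the vinyl group, and it is joined to O9 by a double bond. In the other molecule, O6 carries H6 and is bonded to C4, and C4 carries the methyl carbon C5. On the right, C7 still carries the amino and vinyl groups, and it now also carries C5 and the hydroxyl group made of O9 and the former H6. C4 and O6 stand alone as `C=O`.

So two bonds must form, C5-C7 and H6-O9, and two must break, C4-C5 and O6-H6. C4-O6 rises to a double bond, and C7-O9 drops to a single bond. Follow the atoms round and you pass H6, O6, C4, C5, C7, O9 and come back to H6: at the transition state the reacting atoms form a ring of six atoms. H6 passes from O6 to O9, and C5 passes from C4 to C7.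

What would one expect from these structures alone? Let me give you the reasoning of a forecaster who saw no number. The forecaster pictured a hydride-transfer reduction of a carbonyl with a methyl carbon in the place of the hydrogen. The forecaster reasoned that this methyl carbon would have to pass through a pentacoordinate, inverted arrangement while C4-C5 was being severed. The forecaster argued that carbon-carbon bonds would be strong and poorly polarized, and that the amino and vinyl groups would deactivate C7. The forecaster thought that C4 would be a poor leaving partner. The forecaster expected all of this to push the barrier up.

The sequence was reasoned out as well. The forecaster reasoned that H6 should move first because the oxygen-hydrogen bond would be the most mobile element. The forecaster thought that C4-C5 would weaken as O6 took on double-bond character. It reasoned that C4-C5 would therefore change before C5-C7. The forecaster judged that such a step would have a late transition state. It concluded that the path would run in two stages because the proton transfer and the first stretch of the carbon-carbon bond should come ahead of the new carbon-carbon bond.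

Now let us walk along the path in the calculation. The level is B3LYP-D3(BJ)/def2-SVP in the gas phase and the energies are given in electronic energy, unless something else is named; a barrier is counted from the complex of the two partners. Charges are IAO charges and bond orders are Wiberg bond orders in the IAO basis.

Keep your eye on the four bonds around H6 and C5: 51% into the stretch of the path in which the bonds change, the electronic energy at B3LYP-D3(BJ)/def2-SVP in the gas phase stands at 79.6 kcal/mol above the complex of the two partners; C5-C7 is 2.36 Å long (bond order 0.29), H6-O9 is 1.05 Å long (0.61), C4-C5 is 2.34 Å long (0.35), O6-H6 is 1.42 Å long (0.24).

Where does the transition state lie? The transition state comes at 54% of the stretch of the path in which the bonds change. The blind forecast that the transition state would be late holds: judged by how far the bond changes have come, the transition state is late. Now compare the bonds at that saddle point. At the transition state, C5-C7 is less advanced than C4-C5, and at the transition state, C5-C7 is less advanced than O6-H6. At the transition state, O6-H6 and H6-O9 are about equally far along.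

And how high is that saddle point? The calculation gives a barrier of 79.9 kcal/mol in electronic energy above the complex of the two partners at B3LYP-D3(BJ)/def2-SVP in the gas phase. Alongside it stands a barrier of 84.6 kcal/mol in electronic energy above the complex of the two partners at ωB97M-V/def2-TZVP//B3LYP-D3(BJ)/def2-SVP in the gas phase. The blind forecast of 62.0 kcal/mol for the barrier in electronic energy above the complex of the two partners at B3LYP-D3(BJ)/def2-SVP in the gas phase was 17.9 kcal/mol too low.

Do the bonds change together or one after the other? Take the two bonds to H6 to begin with. Along the path O6-H6 and H6-O9 change together, and along the path C5-C7 lags behind O6-H6. For the two carbon-carbon bonds, the blind forecast that C4-C5 would change before C5-C7 along the path holds: along the path C4-C5 changes before C5-C7. In figures, C4-C5 reaches half of its change at 43% of the stretch of the path in which the bonds change, and C5-C7 reaches half of its change at 62% of that stretch.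

What shape does the whole path take? The blind forecast that the path would run in two stages does not hold: the path has a single stage.

Now look again at the same four bonds: 98% into the stretch of the path in which the bonds change, the electronic energy at B3LYP-D3(BJ)/def2-SVP in the gas phase stands at 53.2 kcal/mol above the complex of the two partners; C5-C7 is 1.70 Å long (bond order 0.90), H6-O9 is 0.98 Å long (0.76), C4-C5 is 2.70 Å long (0.03), O6-H6 is 1.64 Å long (0.11).

The point at 98% of that stretch is not the path's end: its energy stands 18.3 kcal/mol above the minimum at the product end of the path. The computed step carries a reaction energy of 34.9 kcal/mol in electronic energy between the minima at the two ends of the path at B3LYP-D3(BJ)/def2-SVP in the gas phase.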